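Question: what is the barrier of the step `COC(=O)[c:9]1c(=O)o[cH:6][cH:5][cH:7]1.CCS[CH:3]=[CH2:1]>>CCS[C@@H:3]1[C@@:9]2(C(=O)OC)C(=O)O[C@H:6]([CH:5]=[CH:7]2)[CH2:1]1`, and how does that number depend on the kind of energy quoted?

C9 carries the methyl ester group and stands next to the ring carbonyl carbon. C6 is bonded to the ring oxygen. On the other partner, C3 carries the sulfur atom with its ethyl group, and C1 is a methylene end. Two bonds form, C9-C3 and C6-C1. C3-C1, C9-C7 and C5-C6 each drop to a single bond, and C7-C5 rises to a double bond.

The step drawn here, read from left to right, is a Diels-Alder reaction of a 2-pyrone with an alkene.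

The forecaster reasoned that the ring would give up only limited cyclic delocalization. It expected sulfur to ease the barrier and the quaternary carbon forming at C9 to add to it. Turning two pi bonds into two sigma bonds should release much energy. Part of that gain should go on the lost delocalization and on the bridged bicyclic lactone. The forecaster concluded that the step would run clearly downhill but not extremely so.

Energies are given in electronic energy at ωB97M-V/def2-TZVP//B3LYP-D3(BJ)/def2-SVP in the gas phase, unless something else is named, and a barrier is counted from the separated molecules.

For the bare saddle point, the calculation arrives at a barrier in electronic energy above the separated molecules at ωB97M-V/def2-TZVP//B3LYP-D3(BJ)/def2-SVP in the gas phase that comes to 14.7 kcal/mol. The blind forecast of 21.0 kcal/mol for the barrier in electronic energy above the separated molecules at ωB97M-V/def2-TZVP//B3LYP-D3(BJ)/def2-SVP in the gas phase came out 6.3 kcal/mol too high.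

The next term is zero-point energy. Zero-point energy is the vibrational energy that a molecule keeps even at absolute zero. That correction yields a barrier in electronic energy with zero-point energy above the separated molecules at ωB97M-V/def2-TZVP//B3LYP-D3(BJ)/def2-SVP in the gas phase that comes to 16.5 kcal/mol. Enthalpy comes next, with a barrier in enthalpy above the separated molecules at ωB97M-V/def2-TZVP//B3LYP-D3(BJ)/def2-SVP in the gas phase that comes to 15.7 kcal/mol. Free energy then brings a barrier in free energy (harmonic, 1 atm) above the separated molecules at ωB97M-V/def2-TZVP//B3LYP-D3(BJ)/def2-SVP in the gas phase that comes to 30.7 kcal/mol. Seen as a shift, going from electronic energy to free energy (harmonic, 1 atm) at B3LYP-D3(BJ)/def2-SVP in the gas phase raises the barrier, counted from the separated molecules, by 16.0 kcal/mol. Treating the low modes after Grimme leaves a barrier in free energy (low modes after Grimme, 1 atm) above the separated molecules at ωB97M-V/def2-TZVP//B3LYP-D3(BJ)/def2-SVP in the gas phase that comes to 31.2 kcal/mol. Changing the standard state gives a barrier in free energy (harmonic, 1 M) above the separated molecules at ωB97M-V/def2-TZVP//B3LYP-D3(BJ)/def2-SVP in the gas phase that comes to 28.8 kcal/mol. With both of these choices made, the step stands at a barrier in free energy (low modes after Grimme, 1 M) above the separated molecules at ωB97M-V/def2-TZVP//B3LYP-D3(BJ)/def2-SVP in the gas phase that comes to 29.3 kcal/mol.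

The path shows a -16.1 kcal/mol reaction energy in electronic energy between the minima at the two ends of the path at B3LYP-D3(BJ)/def2-SVP in the gas phase. The step has a -23.9 kcal/mol reaction energy in electronic energy between the minima at the two ends of the path at ωB97M-V/def2-TZVP//B3LYP-D3(BJ)/def2-SVP in the gas phase. The reaction shows a -31.4 kcal/mol reaction energy in electronic energy between the separate, relaxed molecules of the two sides at ωB97M-V/def2-TZVP//B3LYP-D3(BJ)/def2-SVP in the gas phase. The blind forecast of -21.0 kcal/mol for the reaction energy in electronic energy between the separate, relaxed molecules of the two sides at ωB97M-V/def2-TZVP//B3LYP-D3(BJ)/def2-SVP in the gas phase came out 10.4 kcal/mol too high.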